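`C[C@H:2]1[CH:7]=[C:1](C=O)[CH2:8][C:4]1=[O:9]>>C/[CH:2]=[CH:7]/[C:1](C=O)=[CH2:8].[C-:4]#[O+:9]`

`C[C@@H:2]1[CH:7]=[C:1](c2ccc(F)cc2)[CH2:8][C:4]1=[O:9]>>C/[CH:2]=[CH:7]/[C:1](c1ccc(F)cc1)=[CH2:8].[C-:4]#[O+:9]`

The two reactions drawn here belong to one class: read from left to right, each is a cheletropic loss of carbon monoxide from a cyclic ketone to a diene.

Same in both: a five-membered ring ketone, ring atoms in the order C2, C7, C1, C8, C4. The carbonyl is C4-O9, C2 carries a methyl group and a hydrogen, C7-C1 is the ring double bond, and C8 is a methylene. For the formyl member and the 4-fluorophenyl member alike, C2-C4 breaks and C8-C4 breaks, so C4 leaves the ring with O9 still on it. No bond forms between atoms that start out apart. The remaining chain of four carbons rearranges its double bonds: C2-C7 rises to a double bond, C1-C8 rises to a double bond, and C7-C1 drops to a single bond; in the departing carbonyl, C4-O9 rises to a triple bond.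

The one change between the members is the group on C1: a formyl group in the formyl member, a 4-fluorophenyl ring in the 4-fluorophenyl member. Neither breaking bond touches C1. It is bonded to C8, which loses its bond to C4, so the group sits next to an atom of a breaking bond. Products in each case: carbon monoxide, from C4 and O9, and an open-chain diene with the methyl group on C2, the varied group on C1 and a methylene end at C8.

For either member a barrier is the height above the reactant at its lowest located minimum; no structure is optimised anew in the solvent model: the geometries are the gas-phase ones; electronic energy and the level B3LYP-D3(BJ)/def2-SVP apply to every barrier here; a gap is called only where it is larger than 1.0 kcal/mol.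

The formyl member comes to a barrier of 49.6 kcal/mol in the gas phase, the 4-fluorophenyl member to one of 53.1 kcal/mol; between the two lies a gap of 3.5 kcal/mol, the formyl member being the lower.

In a conductor-like polarizable continuum model of toluene the barrier is 50.6 kcal/mol for the formyl member and 54.3 kcal/mol for the 4-fluorophenyl member: the formyl member has the lower barrier, by 3.7 kcal/mol.

The formyl member's barrier moves by +1.0 kcal/mol from the gas phase to the conductor-like model of toluene, the 4-fluorophenyl member's by +1.2 kcal/mol: the gap (the 4-fluorophenyl member's barrier less the formyl member's) goes from +3.5 kcal/mol to +3.7 kcal/mol and so moves by 0.2 kcal/mol.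

For the 320 pairs counted in this class, which 264 reactions make up, barriers move by 1.1 kcal/mol in the median, gaps by 0.1 kcal/mol, each taken without its sign; in eight of ten pairs the gap moves by 0.3 kcal/mol at most; 131 of the pairs have a gap that is called in the gas phase: in the conductor-like model of toluene the order is kept in 122 of these, turned round in none and too close to call in 9; this pair is one of those counted.

With a further pair of the class in view, what the gap is in the gas phase serves as the estimate in the conductor-like model of toluene, and eight of ten stay within 0.3 kcal/mol of that; the barriers themselves move at least twice as far: 1.1 kcal/mol in the median against 0.1 kcal/mol; how true the continuum model is lies outside these numbers.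

This pair's own move of the gap, 0.2 kcal/mol, lies within the 0.3 kcal/mol that covers eight cases of ten; the order of the two holds, with the formyl member the lower in the gas phase as in the conductor-like model of toluene.

How often such an estimate holds was counted on some computed cases of the class; for further cases it may hold less often.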